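`CC/[CH:9]=[N+:5](/C)[CH2-:3].CC[C:8]#[C:2]C`

The bonds to be made are C9-C2 and C3-C8, in the reaction `CC/[CH:9]=[N+:5](/C)[CH2-:3].CC[C:8]#[C:2]C>>CC[C@H:9]1[N:5](C)[CH2:3][C:8](CC)=[C:2]1C`. No bond is drawn as broken outright, and every atom of the two reactants ends up in the one product. C9-N5, drawn double in `[CH2-]/[N+](C)=C\CC`, drops to a single bond. C2-C8, drawn triple in `CC#CCC`, stands double in the product.

In `[CH2-:3]/[N+:5](C)=[CH:9]\CC`, N5 carries a positive formal charge and a methyl group, C9 carries an ethyl group, and C3 is a methylene end with a negative formal charge. In `C[C:2]#[C:8]CC`, C8 carries an ethyl group and C2 a methyl group.

The product `CC[C:8]1=[C:2](C)[C@@H:9](CC)[N:5](C)[CH2:3]1` holds a five-membered ring with one nitrogen in it. Going round that ring one meets C9, N5, C3, C8 and C2, and then C9 again. C9 now carries a hydrogen and its ethyl group and is a stereocentre as drawn. C3 is a methylene group between N5 and C8, and the formal charges on N5 and C3 are gone. Each reactant offers two of its atoms to the other.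

As drawn, from left to right, this step is a 1,3-dipolar cycloaddition of an azomethine ylide to an alkyne.

The drawing alone leaves the path open: the place of its highest point, the height of that point and the order in which the new bonds appear. Two conventions come in here. Unless the sentence names something else, read every energy as electronic energy at B3LYP-D3(BJ)/def2-SVP in the gas phase and every barrier as measured from the complex of the two partners. Charges are IAO charges and bond orders are Wiberg bond orders in the IAO basis.

Where along the path does the transition state lie? The transition state is reached at 30% of the stretch of the path in which the bonds change. Early or late is judged here by the bond orders: on average the two forming bonds have come 20% of their way at the transition state (early under 40%, late over 60%), which makes it early; the place on the way, in per cent of the stretch, is a second measure.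

And how high does the transition state stand? The calculation finds a 6.7 kcal/mol barrier above the complex of the two partners, in electronic energy at B3LYP-D3(BJ)/def2-SVP in the gas phase. Beside it stands an 8.1 kcal/mol barrier above the complex of the two partners, in electronic energy at ωB97M-V/def2-TZVP//B3LYP-D3(BJ)/def2-SVP in the gas phase.

The atoms to watch now are C9 and C3, the two reacting carbons bonded to N5. At 50% of the stretch of the path in which the bonds change, the electronic energy at B3LYP-D3(BJ)/def2-SVP in the gas phase is 1.2 kcal/mol above the complex of the two partners, with C9-C2 at 2.24 Å (bond order 0.46), C3-C8 at 2.20 Å (0.49).

Do C9-C2 and C3-C8 change together, or one after the other? Along the path C3-C8 and C9-C2 change together. C9-C2 is half changed at 53% of the stretch of the path in which the bonds change, and C3-C8 is half changed at 51% of that stretch.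

Then look at C2 and C8, each of which holds one of the new bonds. At 99% of the stretch of the path in which the bonds change, the electronic energy at B3LYP-D3(BJ)/def2-SVP in the gas phase is 55.6 kcal/mol below the complex of the two partners, with C9-C2 at 1.62 Å (bond order 0.94), C3-C8 at 1.58 Å (0.96).

The point at 99% of that stretch is not the path's end: its energy stands 17.7 kcal/mol above the minimum at the product end of the path. The calculation gives a reaction energy of -73.3 kcal/mol between the minima at the two ends of the path, in electronic energy at B3LYP-D3(BJ)/def2-SVP in the gas phase.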